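What can be read off the drawing before anything is computed? The nitrile oxide `C=C[C:2]#[N+:10][O-:5]` carries a vinyl group on C2, and O5 is its other reacting end. Its partner `O=C1C=C(F)C(=O)[CH:7]=[CH:9]1` is a six-membered ring with two carbonyl groups, two carbon-carbon double bonds and one fluorine. C7 and C9 name the carbons of the double bond that bears only hydrogens. In the labelling `O=C1C=CC(=O)[CH:1]=[C:3]1F`, C1 and C3 name the carbons of the other double bond, with the fluorine on C3 and a hydrogen on C1. Each of these four ring carbons stands next to a carbonyl group. The carbonyl group beside C7 is joined to the fluorine-bearing carbon.

Four ways of joining the partners follow from this. Path 1 forms C2-C9 and O5-C7 and ends at `C=C[C:2]1=[N:10][O:5][C@H:7]2C(=O)C(F)=CC(=O)[C@@H:9]12`. Path 4 forms C2-C1 and O5-C3 and ends at `C=C[C:2]1=[N:10][O:5][C@:3]2(F)C(=O)C=CC(=O)[C@H:1]12`. Path 2 forms C2-C7 and O5-C9 and ends at `C=C[C:2]1=[N:10][O:5][C@H:9]2C(=O)C=C(F)C(=O)[C@@H:7]12`. Path 3 forms C2-C3 and O5-C1 and ends at `C=CC1=NO[C@@H]2C(=O)C=CC(=O)[C@]12F`. In each case a five-membered ring closes, the C2-N10 triple bond drops to a double bond, and the attacked ring bond drops to a single bond.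

What could one foresee from the structures alone? The forecaster reasoned that the ring partner was strongly electron-poor and that the filled orbital of the dipole would meet the ring's empty orbital, but mistakenly took that filled orbital to be largest on C2, when in a nitrile oxide it is largest on the oxygen. On that premise, the forecaster expected that C2 would bond to the more electrophilic carbon of the attacked double bond. Fluorine's lone-pair donation should raise the empty orbital of its own double bond, and the fully substituted centre should add to the trouble, so the forecaster judged that paths 3 and 4 would lie above paths 1 and 2. On the bare double bond, the forecaster mistakenly argued that C7 would be the more electrophilic carbon, since the carbonyl group beside C9 would receive fluorine's donation and be the weaker acceptor; that reason in fact points to C9, which is β to the other carbonyl group. The forecaster expected that path 2 would be the easiest approach, with path 1 slightly above it. On the fluorinated bond, the forecaster mistakenly reasoned that donation would push density onto C3 and leave C1 as the carbon that wanted C2; fluorine's donation in fact pushes density onto the far carbon, C1. The forecaster judged that path 3 would be the hardest of all, with path 4 below it.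

What follows is electronic energy at ωB97M-V/def2-TZVP on geometries from B3LYP-D3(BJ)/def2-SVP in the gas phase wherever nothing else is named, with each barrier counted from the separated molecules. As for the four barriers, the blind forecast that the barriers would rise in the order path 2, path 1, path 4 and path 3 holds as far as the calculation tells them apart: in rising order of the barrier in electronic energy above the separated molecules at ωB97M-V/def2-TZVP//B3LYP-D3(BJ)/def2-SVP in the gas phase: path 1, 8.7 kcal/mol, and path 2, 9.0 kcal/mol, and path 4, 9.5 kcal/mol, about the same; path 3, 13.3 kcal/mol.

Is the gap between path 1 and path 2 large enough to separate them? The barrier in electronic energy above the separated molecules at ωB97M-V/def2-TZVP//B3LYP-D3(BJ)/def2-SVP in the gas phase of path 1 and that of path 2 lie 0.3 kcal/mol apart, which counts as about the same. Path 1 and path 2 lie too close to name a winner. And path 4, measured against path 1? The barrier in electronic energy above the separated molecules at ωB97M-V/def2-TZVP//B3LYP-D3(BJ)/def2-SVP in the gas phase of path 1 and that of path 4 lie 0.8 kcal/mol apart, which counts as about the same. And path 3, measured against path 1? The barrier in electronic energy above the separated molecules at ωB97M-V/def2-TZVP//B3LYP-D3(BJ)/def2-SVP in the gas phase of path 3 lies 4.6 kcal/mol above that of path 1.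

What has to be known next is the shape of each saddle point. Bond orders are Wiberg bond orders in the IAO basis, at B3LYP-D3(BJ)/def2-SVP. Path 1 shows lengths of 2.13 Å for C2-C9 and 2.26 Å for O5-C7 at the transition state of path 1. C2-C9 has covered 35% of the way to its product bond order, and O5-C7 has covered 26% of the way to its product bond order.

Path 4 puts O5 on the fluorine-bearing C3. The optimised structure has lengths of 2.14 Å for C2-C1 and 2.27 Å for O5-C3 at the transition state of path 4. C2-C1 has covered 33% of the way to its product bond order, and O5-C3 has covered 22% of the way to its product bond order.

Path 2 turns the dipole round on the bare double bond. Its saddle point comes with lengths of 2.16 Å for C2-C7 and 2.22 Å for O5-C9 at the transition state of path 2. C2-C7 has covered 33% of the way to its product bond order, and O5-C9 has covered 28% of the way to its product bond order.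

Path 3 puts C2 on the fluorine-bearing C3. In the calculation there are lengths of 2.09 Å for C2-C3 and 2.22 Å for O5-C1 at the transition state of path 3. C2-C3 has covered 37% of the way to its product bond order, and O5-C1 has covered 28% of the way to its product bond order.

Where do these saddle points stand along the way to the products? The transition state is early in all four paths.

And what of the products themselves? In rising order of the reaction energy in electronic energy between the separate, relaxed molecules of the two sides at ωB97M-V/def2-TZVP//B3LYP-D3(BJ)/def2-SVP in the gas phase: path 4, -49.2 kcal/mol; path 1, -42.4 kcal/mol, and path 2, -42.1 kcal/mol, about the same; path 3, -39.0 kcal/mol.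

One check remains: how much do the heights hang on the method? The method behind the geometries gives a barrier on path 1 of 3.7 kcal/mol in electronic energy above the separated molecules at B3LYP-D3(BJ)/def2-SVP in the gas phase. Next comes a barrier on path 4 of 4.9 kcal/mol in electronic energy above the separated molecules at B3LYP-D3(BJ)/def2-SVP in the gas phase. Beside these stands a barrier on path 2 of 4.3 kcal/mol in electronic energy above the separated molecules at B3LYP-D3(BJ)/def2-SVP in the gas phase. The fourth figure is a barrier on path 3 of 8.5 kcal/mol in electronic energy above the separated molecules at B3LYP-D3(BJ)/def2-SVP in the gas phase.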